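Bonds to make and break, read off `C(C[CH3:4])O[CH:6]=[O:7]>>C1C[CH2:4][C@H:6]([OH:7])O1`: C4-C6 and O7-H4 form, C4-H4 breaks, and C6-O7 drops to a single bond. What is called its class here: steps of two public data sets, computed anew, whose bonds form, break and change in order between the same elements and in the same pattern as this one's. The reactant, `[CH3:4]CCO[CH:6]=[O:7]`, is propyl formate, a neutral ester with an unbranched three-carbon chain on the ester oxygen. Walking outward from that oxygen, there is a methylene, a second methylene, then C4, the terminal methyl carbon, which carries H4 and two further hydrogens. On the other side of the ester oxygen stands C6, the formyl carbon. C6 bears one hydrogen, the double bond to O7 and the single bond to the ester oxygen, and it has no carbon neighbour in the reactant. O7 is a terminal carbonyl oxygen with no hydrogen on it. The molecule has no formal charge and no heteroatoms beyond the two oxygens of the ester. One molecule reacts with itself here, and no second partner enters. H4 leaves C4 and lands on O7, and C4 takes up a bond to C6. At the saddle point the reacting atoms C4, H4, O7 and C6 form a ring of four atoms. The ester oxygen and the two methylene groups take no part in the list of changing bonds. The product, `[OH:7][C@H:6]1[CH2:4]CCO1`, is a cyclic hemiacetal. Its new five-membered ring is made of the ester oxygen, the two methylenes, C4 and C6, and C6 is now a stereocentre, with the configuration as drawn, bearing a hydroxyl group. Geometries from B3LYP-D3(BJ)/def2-SVP; on them electronic energies in the gas phase, barriers from the minimum at the reactant end of the path. 86.6 kcal/mol at M06-2X/def2-TZVP, 86.8 kcal/mol at ωB97M-V/def2-TZVP: this step's barrier moves by +0.2 kcal/mol between the two. That move has a median of -0.4 kcal/mol in its class (95 steps computed alike) and runs from -1.8 kcal/mol to +0.6 kcal/mol in eight of ten: this step lies inside that span. Between M06-2X/def2-TZVP and ωB97M-V/def2-TZVP the class's median move is small, -0.4 kcal/mol: on a next step of this class computed alike it is the allowance that counts: 1.4 kcal/mol around the barrier at M06-2X/def2-TZVP with the median added, as in eight of ten or more of these steps. For this step the sum is 86.2 kcal/mol and the barrier at ωB97M-V/def2-TZVP 86.8 kcal/mol: 0.6 kcal/mol apart, within the allowance; without the median added the miss is 0.2 kcal/mol; this step is itself among the 95 steps counted.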